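The question is which bonds change in `COC(=O)[C:2](C#N)=[N+:7]=[N-:3].Br[C:4]#[CH:5]>>COC(=O)[C@@:2]1(C#N)[N:7]=[N:3][C:4](Br)=[CH:5]1`, and what barrier this step has. As drawn, from left to right, this step is a 1,3-dipolar cycloaddition of a diazo compound to an alkyne. Two bonds have to be made: C2-C5 and N3-C4. C2-N7, a double bond in the diazo compound, drops to a single bond. C5-C4, the triple bond of the alkyne, drops to a double bond. N7-N3 is drawn as a double bond on each side of the arrow. Every pair of atoms joined on the left stays joined on the right, and the scheme contains no bond broken outright.

The diazo compound holds a chain of three atoms: C2, N7 and N3. C2 carries two groups besides N7: a methyl ester group, attached through its carbonyl carbon, and a cyano group, attached through its carbon. N7 bears a formal positive charge and N3 a formal negative charge, and these two nitrogens carry no other substituent. The alkyne has two carbons: C4 bears the bromine and C5 the hydrogen. The labels pair the ends of the two molecules: C2, the carbon end of the chain, meets C5, the hydrogen-bearing carbon, and N3, the nitrogen end, meets C4, the bromine-bearing carbon.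

New in the product is a five-membered ring of C2, N7, N3, C4 and C5, in which N7 and N3 are free of formal charge. C2 now bears four different substituents, the ester group, the cyano group, N7 and C5, and is drawn as a stereocentre of one configuration. C4 retains its bromine and C5 its hydrogen, and these two carbons hold the ring's carbon-carbon double bond.

Barriers from the separated molecules, in electronic energy, in the gas phase, on geometries optimised at B3LYP-D3(BJ)/def2-SVP. This step's barrier is 24.2 kcal/mol at M06-2X/def2-TZVP and 22.0 kcal/mol at ωB97M-V/def2-TZVP: it moves by -2.2 kcal/mol. For that change the class's median is -1.9 kcal/mol over 226 steps computed alike; eight of ten lie between -2.4 kcal/mol and -1.4 kcal/mol; this step lies inside that span. The barrier at M06-2X/def2-TZVP with the class's median added came within 0.5 kcal/mol of the barrier at ωB97M-V/def2-TZVP in eight of ten or more of these steps: allow for as much on a next step of the class. On this step itself 24.2 kcal/mol with the median added gives 22.3 kcal/mol, 0.3 kcal/mol from the 22.0 kcal/mol at ωB97M-V/def2-TZVP: within that allowance.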